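Look at what sits round the reacting atoms in `C[C:5]#[N+:9][C-:7](C1CCC1)[C:4](C)=[O:1]>>C[c:5]1[n:9][c:7](C2CCC2)[c:4](C)[o:1]1`: a methyl group on C5, a cyclobutyl ring on C7, and on C4 a methyl group beside the carbonyl oxygen O1. The step drawn here, read from left to right, is a ring closure of a C-acyl nitrile ylide to an oxazole. What is the molecule on the left? Its reacting atoms form an open chain: C5 is triple-bonded to N9, and N9 is bonded to C7. N9 carries the formal plus charge and C7 the formal minus charge. C7 is also bonded to C4, the carbonyl carbon of an acetyl group, and C4 is double-bonded to O1. And the molecule on the right? You see a neutral oxazole, with no formal charges drawn. It holds a five-membered ring of three carbons, one nitrogen and one oxygen. Which bond is new? C5-O1 forms and closes the ring, with O1 between C5 and C4 and N9 between C5 and C7. Which bond is gone? None breaks outright. The drawn order changes instead: C5-N9 drops from a triple to a double bond, C4-O1 drops to a single bond, and C7-C4 rises to a double bond. A reaction energy is the difference between the reactant and the product, each at its lowest located minimum; the comparison is of electronic energies in the gas phase; the geometries come from B3LYP-D3(BJ)/def2-SVP and stay the same at both levels. This step's reaction energy reads -42.2 kcal/mol at B3LYP-D3(BJ)/def2-SVP and -51.0 kcal/mol at ωB97M-V/def2-TZVP, a shift of -8.8 kcal/mol. In this class, with 54 steps counted, the median shift is -7.9 kcal/mol and eight of ten fall between -8.7 kcal/mol and -6.6 kcal/mol; among those counted, this step lies under that span. As to a further step of the class, the estimate of the reaction energy at ωB97M-V/def2-TZVP is the value at B3LYP-D3(BJ)/def2-SVP less 7.9 kcal/mol, give or take 1.3 kcal/mol, that span's farthest reach from its median; the margin is on the shift between the two levels alone, not on how accurate either level is. For this step the rule yields -42.2 kcal/mol less 7.9 kcal/mol, that is -50.1 kcal/mol, against -51.0 kcal/mol at ωB97M-V/def2-TZVP; the difference, 0.9 kcal/mol, is inside the margin; taken over unchanged, the value at B3LYP-D3(BJ)/def2-SVP would lie 8.8 kcal/mol from the one at ωB97M-V/def2-TZVP; since the margin is the span's longer side, a step beyond the end nearer the median can still lie inside it.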